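The bonds to be made and broken are read from the labelled reaction `C/[N+:3]([CH2-:2])=[CH:5]/C#N.[CH2:6]=[CH2:7]>>C[N:3]1[CH2:2][CH2:7][CH2:6][C@@H:5]1C#N`: C5-C6 and C2-C7 form, and no bond breaks. The step drawn here, read from left to right, is a 1,3-dipolar cycloaddition of an azomethine ylide to an alkene. The left-hand partner `C/[N+:3]([CH2-:2])=[CH:5]/C#N` is the ylide, and its three-atom unit runs C2, N3, C5. C2 is a methylene end with two hydrogens and carries the formal negative charge. N3 carries the formal positive charge and a methyl group, and as drawn it is joined to C2 by a single bond and to C5 by a double bond. C5 bears one hydrogen and the cyano group, so the two ends of the unit differ: C2 has no substituent, and C5 has one. The other partner `[CH2:6]=[CH2:7]` is ethene, two methylene carbons C6 and C7 joined by a double bond, with no substituent on either. The labels pair C6 with C5 and C7 with C2. C6-C7 drops to a single bond, and so does N3-C5. Neither the methyl group nor the cyano group has a label among the atoms whose bonds change. What is new in the product `C[N:3]1[CH2:2][CH2:7][CH2:6][C@@H:5]1C#N` is a five-membered ring of N3, C2, C7, C6 and C5, closed by C5-C6 and C2-C7. The formal charges are gone: N3 is a neutral ring nitrogen that keeps its methyl group, and C5 is a stereocentre, drawn in one configuration, bearing the hydrogen and the cyano group. Electronic energies in the gas phase, barriers from the complex of the two partners; both levels on geometries from B3LYP-D3(BJ)/def2-SVP. From the separated molecules this step's barrier at M06-2X/def2-TZVP reads 1.6 kcal/mol; they first bind to a complex 4.4 kcal/mol below them, and from that complex the barriers here are counted. This step's barrier is 6.0 kcal/mol at M06-2X/def2-TZVP and 5.8 kcal/mol at ωB97M-V/def2-TZVP: it moves by -0.2 kcal/mol. Among the 308 steps of its class computed alike the median move is -0.3 kcal/mol; between -0.6 kcal/mol and +0.2 kcal/mol lie eight of ten: this step lies inside that span. Between M06-2X/def2-TZVP and ωB97M-V/def2-TZVP the class's median move is small, -0.3 kcal/mol: on a next step of this class computed alike it is the allowance that counts: 0.5 kcal/mol around the barrier at M06-2X/def2-TZVP with the median added, as in eight of ten or more of these steps. For this step the sum is 5.7 kcal/mol and the barrier at ωB97M-V/def2-TZVP 5.8 kcal/mol: 0.1 kcal/mol apart, within the allowance; taken as it is, the barrier at M06-2X/def2-TZVP misses that at ωB97M-V/def2-TZVP by 0.2 kcal/mol; this step is itself among the 308 steps counted.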